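`CO[C:9]1=[N:3][C@H:7](OC(C)=O)[CH2:2]1>>CO[C:9](/[N:3]=[CH:7]/OC(C)=O)=[CH2:2]`

`CO[C:9]1=[N:3][C@H:7](C2OCCO2)[CH2:2]1>>CO[C:9](/[N:3]=[CH:7]/C1OCCO1)=[CH2:2]`

One class holds both reactions shown: taken from left to right as drawn, either one is a four-electron ring opening of a 1-azetine.

The single change between the two structures: the acetoxy member has an acetoxy group on C7, and the 1,3-dioxolan-2-yl member has a 1,3-dioxolan-2-yl group there. The rest of the drawing is the same in both, so I tell it once. Left-hand side: a four-membered ring of C2, C7, N3 and C9, with a double bond between C9 and N3 and a ring methylene at C2. Right-hand side: an open chain, with C2 as a terminal methylene on C9 and N3 linking C9 to C7. The C2-C7 bond breaks. C2-C9 rises to a double bond, N3-C7 rises to a double bond, and C9-N3 drops to a single bond. The changed group sits directly on C7, an atom whose bonds change, on both sides. On the left, C7 holds it beside its bonds to C2 and N3; on the right, beside its double bond to N3. The acetoxy group is attached to C7 through an oxygen, the 1,3-dioxolan-2-yl group through its ring carbon between the two oxygens.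

A difference of 1.0 kcal/mol or less is too close to call; above that, the lower reaction energy is the more negative or less positive one; neither kind of energy has structures of its own: structures and harmonic frequencies are those of B3LYP-D3(BJ)/def2-SVP; one definition serves both members: right-hand side less left-hand side, taken between the reactant and the product, each at its lowest located minimum; only the kind of energy changes; level and medium stay B3LYP-D3(BJ)/def2-SVP and the gas phase; free energy is meant at 298.15 K, with each molecule as an ideal gas at 1 atm.

The reaction energies in electronic energy are 0.3 kcal/mol (the acetoxy member) and 4.5 kcal/mol (the 1,3-dioxolan-2-yl member); the two differ by 4.2 kcal/mol, with the acetoxy member the lower.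

The acetoxy member's reaction energy in free energy amounts to -3.0 kcal/mol, the 1,3-dioxolan-2-yl member's to 2.5 kcal/mol; the difference comes to 5.5 kcal/mol, and the lower value belongs to the acetoxy member.

The 1,3-dioxolan-2-yl member's reaction energy less the acetoxy member's equals the energy of an exchange on paper, in which the 1,3-dioxolan-2-yl member's reaction runs forwards and the acetoxy member's backwards.

As the kind of energy changes, the acetoxy member's reaction energy shifts by -3.3 kcal/mol, the 1,3-dioxolan-2-yl member's by -2.0 kcal/mol; the difference reads +4.2 kcal/mol in electronic energy and +5.5 kcal/mol in free energy and so changes by 1.3 kcal/mol.

In this class, where 313 pairs of 264 reactions are counted, 0.4 kcal/mol is the median size of a difference's change, 1.5 kcal/mol that of a reaction energy's shift; in eight pairs out of ten the change is 1.0 kcal/mol or less; of 232 pairs with a lower member in electronic energy, that member is still the lower in free energy in 198, the other one in none, and the call is too close in 34; this pair is part of that count.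

For one more pair from the class, the difference in electronic energy serves as the estimate in free energy, to within 1.0 kcal/mol eight times out of ten; in 198 of the 232 ranked pairs the lower member stays the same; one reaction energy alone shifts by 1.5 kcal/mol in the median, at least double the 0.4 kcal/mol of a difference; what is measured is the change of the kind of energy, not the error of the harmonic treatment.

The rule, applied to this pair, misses by 1.3 kcal/mol, outside the 1.0 kcal/mol allowed; the acetoxy member stays the lower member, in electronic energy and in free energy.

How often such an estimate holds was counted on some computed cases of the class; for further cases it may hold less often.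

The electronic reaction energies are better taken from ωB97M-V/def2-TZVP, which on the same geometries gives +5.8 kcal/mol for the acetoxy member and +9.1 kcal/mol for the 1,3-dioxolan-2-yl member. In free energy that makes +2.5 kcal/mol for the acetoxy member, which is uphill, not downhill.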